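`[H]/N=[CH:5]\[N:6](C)[C:9](=O)[NH:4]O`

A ring of four reacting atoms, N4, C5, N6 and C9, stands at the saddle point of this step: `[H]/N=[CH:5]\[N:6](C)[C:9](=O)[NH:4]O>>C[N:6]=[C:9]=O.[H]/N=[CH:5]\[NH:4]O`. This step is classed by the bonds that change in it: a carbon-nitrogen bond forms, two carbon-nitrogen bonds break and a carbon-nitrogen single bond becomes a double bond; the other members are steps that start from one molecule, taken from a public data set and computed anew, that share this pattern. In the steps of one class the same bonds change and the same ones share an atom; the members have at most 10 non-hydrogen atoms.

What is the reactant? The reactant `[H]/N=[CH:5]\[N:6](C)[C:9](=O)[NH:4]O` is one open chain. N6 carries a methyl group and stands between C5 and C9. C5 bears one hydrogen and a double bond to an imine nitrogen, which has a hydrogen of its own. C9 is a carbonyl carbon that also bears N4, and N4 bears one hydrogen and a hydroxy group.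

Which bonds change between these atoms? N4-C5 forms, while N6-C5 and N4-C9 break. N6-C9 rises to a double bond.

What is new in the two products? In `C[N:6]=[C:9]=O`, C9 is doubly bonded to both N6 and its oxygen, and the methyl group is the other substituent of N6. In `[H]/N=[CH:5]\[NH:4]O`, C5 bears N4 where it bore N6, and N4 bears C5 where it bore C9.

Both barriers count from the minimum at the reactant end of the path, at B3LYP-D3(BJ)/def2-SVP in the gas phase, with geometries and harmonic frequencies of that level; in this class one molecule passes through the saddle point. A barrier with zero-point energy is the electronic barrier plus the change in the energy that vibrations retain at absolute zero. For this step the calculation gives 53.8 kcal/mol in electronic energy and 51.7 kcal/mol with zero-point energy: its correction is -2.1 kcal/mol. 156 of this class's steps give a median correction of -2.5 kcal/mol; their middle four fifths span -3.6 kcal/mol to -1.6 kcal/mol; the step told here lies inside that range. To estimate a further step of this class, take 2.5 kcal/mol off its electronic barrier and expect to be within 1.1 kcal/mol, as for at least four in five counted steps. Tried on this step: 53.8 kcal/mol with 2.5 kcal/mol taken off comes to 51.3 kcal/mol; the calculation gives 51.7 kcal/mol: 0.4 kcal/mol off, inside the margin.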